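Look at the two molecules as drawn, `[O-:8][N+:1]#[C:6]C(F)(F)F` and `CO/[CH:2]=[CH:9]/C#N`. In the first, C6 carries a trifluoromethyl group and is joined to N1, which bears a formal positive charge next to the negatively charged O8. In the second, C2 carries a methoxy group and C9 a cyano group, on opposite sides of the double bond. What must happen? C6-C2 forms and O8-C9 forms, and the product `CO[C@@H]1C(C(F)(F)F)=NO[C@H]1C#N` contains a five-membered ring.

The forecaster mistakenly reasoned that the methoxy group makes C2 nucleophilic and that the cyano group leaves C9 electron-poor, when in fact these groups make C9 the nucleophilic carbon and C2 the electron-poor one. It reasoned that the trifluoromethyl group makes C6 the electrophilic end of its molecule. To the forecaster, on that mistaken view of the alkene, the pairing of ends was therefore the electronically suited one, and the barrier should come down against an unsubstituted case. For the reaction energy the forecaster argued that two pi bonds are traded for two sigma bonds, with a small cost expected from conjugation lost at the alkene.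

Now you need an energy, and with it a convention: the level is ωB97M-V/def2-TZVP//B3LYP-D3(BJ)/def2-SVP in the gas phase and the energies are given in electronic energy, unless something else is named; a barrier is counted from the separated molecules. At the saddle point, where the reacting atoms form a ring of five, the calculation finds an 18.2 kcal/mol barrier in electronic energy above the separated molecules at ωB97M-V/def2-TZVP//B3LYP-D3(BJ)/def2-SVP in the gas phase. The blind forecast of 9.0 kcal/mol for the barrier in electronic energy above the separated molecules at ωB97M-V/def2-TZVP//B3LYP-D3(BJ)/def2-SVP in the gas phase lies 9.2 kcal/mol under the calculated value. Across the whole step it gives a -40.8 kcal/mol reaction energy in electronic energy between the separate, relaxed molecules of the two sides at ωB97M-V/def2-TZVP//B3LYP-D3(BJ)/def2-SVP in the gas phase. On that quantity, the blind forecast of -41.0 kcal/mol for the reaction energy in electronic energy between the separate, relaxed molecules of the two sides at ωB97M-V/def2-TZVP//B3LYP-D3(BJ)/def2-SVP in the gas phase lies 0.2 kcal/mol under the calculated value and counts as a hit.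

Is that the only number you can call the barrier? Go through the kinds of energy. Zero-point energy is the vibrational energy that a molecule keeps even in its lowest state. For this step, going from electronic energy to electronic energy with zero-point energy at B3LYP-D3(BJ)/def2-SVP in the gas phase moves the barrier, counted from the separated molecules, by 0.3 kcal/mol, which counts as about the same. Next in line, going from electronic energy to enthalpy at B3LYP-D3(BJ)/def2-SVP in the gas phase moves the barrier, counted from the separated molecules, by 0.1 kcal/mol, which counts as about the same. Then comes the free energy: going from electronic energy to free energy (harmonic, 1 atm) at B3LYP-D3(BJ)/def2-SVP in the gas phase raises the barrier, counted from the separated molecules, by 13.9 kcal/mol. With the other treatment of the low modes you get a 31.9 kcal/mol barrier in free energy (low modes after Grimme, 1 atm) above the separated molecules at ωB97M-V/def2-TZVP//B3LYP-D3(BJ)/def2-SVP in the gas phase. Change the standard state and the same saddle point shows a 30.1 kcal/mol barrier in free energy (harmonic, 1 M) above the separated molecules at ωB97M-V/def2-TZVP//B3LYP-D3(BJ)/def2-SVP in the gas phase.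

And from where do you count? The two partners can form a complex, and from it the climb is a 21.6 kcal/mol barrier in electronic energy above the complex of the two partners at ωB97M-V/def2-TZVP//B3LYP-D3(BJ)/def2-SVP in the gas phase.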